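Question: which bonds change in the step `[H]/[N:2]=[CH:3]/[C:4](C)=[CH:5]\[NH2:9].C[CH2:1]O>>C/[C:4](=[CH:3]/[NH2:2])[CH:5]([NH2:9])[CH:1](C)O`, and how high is its barrier?

As drawn, N2 of the unsaturated chain bears one hydrogen and is doubly bonded to C3. C3 bears one hydrogen and joins C4, which bears a methyl group and is doubly bonded to C5. C5 bears one hydrogen and the amino group of N9. The partner is ethanol, whose C1 bears a methyl group, the hydroxyl group, the hydrogen H1 and one further hydrogen.

What changes in this step is this: a carbon-carbon bond forms, a hydrogen-nitrogen bond forms, a carbon-hydrogen bond breaks, a carbon-carbon single bond becomes a double bond, a carbon-carbon double bond becomes a single bond and a carbon-nitrogen double bond becomes a single bond; the class of this step holds steps that start from two molecules, taken from a public data set and computed anew, that share one pattern of such changes with it. The sorting looks at the changing bonds and at which of them share an atom, at nothing beyond in the molecules; the members hold up to 9 non-hydrogen atoms.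

Between the named atoms, C1-H1 breaks and N2-H1 forms, and C1-C5 forms between the alcohol carbon and the carbon that bears the amino group. C3-N2 drops to a single bond, C4-C5 drops to a single bond, and C3-C4 rises to a double bond. At the saddle point six named atoms, C1, H1, N2, C3, C4 and C5, form a ring, and N9 lies outside it. New in the product is the link C1-C5: C5 now bears C1, and C1 bears the methyl group, the hydroxyl group and one hydrogen. N2 is now an amino group with two hydrogens, the former H1 among them, and the double bond C3-C4 stands between the methyl-bearing C4 and C3.

Both barriers count from the separated molecules, at B3LYP-D3(BJ)/def2-SVP in the gas phase, with geometries and harmonic frequencies of that level; in this class two molecules meet at the saddle point. Zero-point energy is what a molecule's vibrations keep at absolute zero; a barrier takes in its change from starting point to saddle point. The electronic barrier of this step, 46.4 kcal/mol, becomes 45.2 kcal/mol with zero-point energy: the correction amounts to -1.2 kcal/mol. Four in five of 48 counted steps of the class show a correction from -2.0 kcal/mol to -0.3 kcal/mol, median -1.2 kcal/mol; this step's correction lies inside that range. With 1.2 kcal/mol taken off, the electronic barrier met the barrier with zero-point energy within 0.9 kcal/mol in at least four of five counted steps; the same serves for a further step of the class. Here: 46.4 kcal/mol less 1.2 kcal/mol leaves 45.2 kcal/mol, against 45.2 kcal/mol computed: 0.0 kcal/mol apart, inside the margin.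

How often such an estimate holds was counted on some computed cases of the class; for further cases it may hold less often.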